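Student: In `C=[C:1]=[CH2:4].CC(O)[CH2:6][CH3:2]>>C=[CH:1][CH3:4].CC(O)[CH:6]=[CH2:2]`, how high is the barrier, and how much does that number depend on the level of theory?

Tutor: Let us begin with the bonds. C4-H2 and C1-H6 have to form, and C2-H2 and C6-H6 have to break. Now place those atoms in the drawn structures. C1 is the central carbon of `C=[C:1]=[CH2:4]`, and C4 is one of its two ends. C2 is the terminal methyl carbon of `[CH3:2][CH2:6]C(C)O`, and C6 is the methylene carbon next to it. Two hydrogens therefore change molecules in the same step: H2 travels from C2 to C4, and H6 travels from C6 to C1. C6-C2 rises to a double bond, which gives `[CH2:2]=[CH:6]C(C)O`. C4-C1 drops to a single bond, which gives `C=[CH:1][CH3:4]`. At the saddle point, the reacting atoms form a ring of six atoms: C1, C4, H2, C2, C6 and H6.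

The saddle point and the minima on both sides were optimised at B3LYP-D3(BJ)/def2-SVP, and every other level here is a single point on those geometries. Two questions are open. How high is the saddle point, and how far does that number differ from level to level?

What follows is electronic energy at B3LYP-D3(BJ)/def2-SVP in the gas phase wherever nothing else is named, with each barrier counted from the separated molecules. The saddle point stands at a 43.4 kcal/mol barrier in electronic energy above the separated molecules at B3LYP-D3(BJ)/def2-SVP in the gas phase. The step comes with a reaction energy of -8.7 kcal/mol in electronic energy between the separate, relaxed molecules of the two sides at B3LYP-D3(BJ)/def2-SVP in the gas phase.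

Now remove the dispersion term from the energy, which leaves B3LYP/def2-SVP. This single point gives a 49.3 kcal/mol barrier in electronic energy above the separated molecules at B3LYP/def2-SVP//B3LYP-D3(BJ)/def2-SVP in the gas phase. For the two sides, the calculation finds a reaction energy of -8.5 kcal/mol in electronic energy between the separate, relaxed molecules of the two sides at B3LYP/def2-SVP//B3LYP-D3(BJ)/def2-SVP in the gas phase. At B3LYP-D3(BJ)/def2-SVP, in electronic energy, the D3(BJ) dispersion term lowers the barrier, counted from the separated molecules, by 5.9 kcal/mol.

The next two levels differ from the geometry's own level in both method and basis set. Take the first of them, which gives a 51.4 kcal/mol barrier in electronic energy above the separated molecules at M06-2X/def2-TZVP//B3LYP-D3(BJ)/def2-SVP in the gas phase. Its figure for the two sides is a reaction energy of -8.4 kcal/mol in electronic energy between the separate, relaxed molecules of the two sides at M06-2X/def2-TZVP//B3LYP-D3(BJ)/def2-SVP in the gas phase. Going from B3LYP-D3(BJ)/def2-SVP to M06-2X/def2-TZVP//B3LYP-D3(BJ)/def2-SVP, in electronic energy in the gas phase, raises the barrier, counted from the separated molecules, by 8.0 kcal/mol.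

The remaining single point yields a 51.7 kcal/mol barrier in electronic energy above the separated molecules at ωB97M-V/def2-TZVP//B3LYP-D3(BJ)/def2-SVP in the gas phase. Beside it stands a reaction energy of -8.9 kcal/mol in electronic energy between the separate, relaxed molecules of the two sides at ωB97M-V/def2-TZVP//B3LYP-D3(BJ)/def2-SVP in the gas phase. Going from B3LYP-D3(BJ)/def2-SVP to ωB97M-V/def2-TZVP//B3LYP-D3(BJ)/def2-SVP, in electronic energy in the gas phase, raises the barrier, counted from the separated molecules, by 8.4 kcal/mol.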